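Groups on the reacting atoms come straight off the drawing of `C/[CH:4]=[O+:6]/[BH3-:5]>>C[CH2:4][O:6][BH2:5]`.

The step drawn here, read from left to right, is a hydride shift from boron to carbon in the Lewis adduct of a borane and a carbonyl compound.

On the left, C4 carries a methyl group and one hydrogen, and a double bond ties it to O6. The second neighbour of O6 is B5, and O6 wears a positive formal charge. B5 holds three hydrogens, H5 among them, and wears a negative formal charge. The two charges cancel, so the reactant is one neutral molecule: an acetaldehyde unit whose carbonyl oxygen is bound to a borane unit. The heavy atoms that matter form a chain of three, C4, O6, B5, with H5 attached at the boron end. The methyl carbon carries no label, and none of its bonds changes. The same goes for the hydrogen already on C4 and for the two other hydrogens on B5. Neither side of the drawing has a ring.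

Now the changes. H5-C4 forms, a new bond from that hydrogen to the carbonyl carbon. B5-H5 breaks in the same step. H5 is bound to B5 on the left and to C4 on the right, and O6 stands between those two atoms in the chain. C4-O6 drops to a single bond. B5-O6 is drawn as a single bond on both sides of the arrow.

The right side is a neutral molecule with no formal charge on any atom: C4 now bears two hydrogens, the methyl group and O6, and B5 bears two hydrogens and O6.

Both barriers count from the reactant at its lowest located minimum, at B3LYP-D3(BJ)/def2-SVP in the gas phase, with geometries and harmonic frequencies of that level; in this class one molecule passes through the saddle point.

Vibrations keep half a quantum each even at absolute zero: the zero-point energy; its change on the way to the saddle point goes into the barrier.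

This reaction's barrier: 15.9 kcal/mol in electronic energy, 14.9 kcal/mol with zero-point energy; the correction is -1.0 kcal/mol.

177 reactions of the class are counted: their median correction is -0.9 kcal/mol, and four of five run from -1.2 kcal/mol to -0.7 kcal/mol.

For a further reaction of the class: its electronic barrier less 0.9 kcal/mol, margin 0.3 kcal/mol: enough in at least four of five counted reactions.

For this reaction the median correction gives 15.0 kcal/mol, the computed barrier 14.9 kcal/mol: a gap of 0.1 kcal/mol, inside the margin.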